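In `CC(=O)[C:1]#[N+:4][O-:8].C1CC[C:9](=[S:2])C1>>CC(=O)[C:1]1=[N:4][O:8][C:9]2(CCCC2)[S:2]1` two bonds have to be made and none is broken outright: C1-S2 forms and O8-C9 forms, while C1-N4 drops to a double bond and S2-C9 drops to a single bond. C1 and O8 are the two ends of a three-atom chain in one molecule: C1 is triply bonded to N4, N4 carries a formal positive charge and is bonded to O8, and O8 carries a formal negative charge. An acetyl group stands on C1, its carbonyl carbon joined directly to the reacting carbon. The other molecule is cyclopentanethione. C9 is a member of its saturated five-membered ring, with a methylene group on either side, and is doubly bonded to S2, which bears nothing else. Neither C9 nor S2 carries a hydrogen. The new bonds close a ring of five atoms in the product, made up of C1, N4, O8, C9 and S2. C1 now bears S2 and a double bond to N4, C9 bears both O8 and S2, and N4 and O8 carry no formal charge.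

This reaction's class has a card (a summary in numbers, counted over reactions of one class), which rests on 34 reactions of our own computing; each is, as drawn, a 1,3-dipolar cycloaddition of a nitrile oxide to a thiocarbonyl group; without exception they pair a nitrile oxide with a thioaldehyde whose thioformyl group stands on a saturated carbon or an aromatic ring, or a thioketone; they have 11 to 21 non-hydrogen atoms in all. The setting: electronic energy, ωB97M-V/def2-TZVP//B3LYP-D3(BJ)/def2-SVP, the gas phase; a barrier is measured from the separated molecules. The card's barriers have a median of 3.5 kcal/mol; eight of ten lie between 1.7 kcal/mol and 5.5 kcal/mol. With each member left out in turn, the median of the others misses its barrier by 1.2 kcal/mol on the mean and comes within two kcal/mol for 79% of them. Left out in its turn, this reaction is given 3.5 kcal/mol. Computed for this reaction itself, the barrier is 3.7 kcal/mol. The range of eight in ten of the card's barriers has this one inside it. The estimate missed by 0.2 kcal/mol, too low; that is smaller than the card's mean error of 1.2 kcal/mol. At the saddle point, in eight of ten of the card's reactions C1-S2 measures between 2.35 Å and 2.49 Å; the card's estimate is 2.43 Å, the calculated length 2.41 Å; in eight of ten of the card's reactions O8-C9 measures between 2.34 Å and 2.57 Å; the card's estimate is 2.49 Å, the calculated length 2.40 Å.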